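Student: What does a cyano group on the end of the diene do to the barrier when a nitroso compound adds to it?

Tutor: Let us begin with the drawings. The two dienes are `[CH2:6]=[CH:5][CH:3]=[CH2:2]` and `[CH2:2]=[CH:3]/[CH:5]=[CH:6]/C#N`, and each meets the same partner, `C[N:9]=[O:1]`. In the hydrogen member, C6 is a plain methylene end. In the cyano member, one hydrogen on C6 is replaced by the cyano group, and the rest of the diene stays as it was. The labels tell you what has to happen in both reactions. Two bonds form, C6-N9 and C2-O1, and a ring of six atoms closes. C5-C3 rises to a double bond, while C6-C5, C3-C2 and N9-O1 each drop to a single bond. The change therefore sits directly on a reacting atom, the carbon that must bond to nitrogen. The transition state is endo in both members.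

Now for what one would expect from the structures alone. The forecaster reasoned that the nitroso partner would draw electron density from the diene. It reasoned that the cyano group would pull density out of the diene and make C6 a poorer donor toward N9. The forecaster thought the carbon bearing the cyano group would pair less naturally with nitrogen than with oxygen. It expected delocalization into the cyano group to give only partial compensation. The forecaster concluded that the hydrogen member would have the lower barrier by a margin it named in advance.

The level is ωB97M-V/def2-TZVP//B3LYP-D3(BJ)/def2-SVP in the gas phase and the energies are given in electronic energy, unless something else is named; a barrier is counted from the separated molecules. On the direction, the blind forecast that the hydrogen member would have the lower barrier holds: the barrier in electronic energy above the separated molecules at ωB97M-V/def2-TZVP//B3LYP-D3(BJ)/def2-SVP in the gas phase for the hydrogen member, 13.8 kcal/mol, is lower than that for the cyano member, 16.6 kcal/mol. The blind forecast of 2.0 kcal/mol for the gap by which the hydrogen member would lie below the other, both barriers taken in electronic energy above the separated molecules at ωB97M-V/def2-TZVP//B3LYP-D3(BJ)/def2-SVP in the gas phase, came out 0.8 kcal/mol too small, which counts as a hit. Set side by side, the barrier in electronic energy above the separated molecules at ωB97M-V/def2-TZVP//B3LYP-D3(BJ)/def2-SVP in the gas phase of the cyano member lies 2.8 kcal/mol above that of the hydrogen member. For a second reading of the two barriers, the barrier in electronic energy above the separated molecules at B3LYP-D3(BJ)/def2-SVP in the gas phase for the cyano member, 7.4 kcal/mol, is higher than that for the hydrogen member, 4.5 kcal/mol.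

Next, take the two transition states one bond at a time. The group stands on C6. The bond to ask about next is C6-N9, which closes at that carbon. In the optimised structures, C6-N9 at the transition state of the cyano member, 1.85 Å, is shorter than that bond at the transition state of the hydrogen member, 1.94 Å. At the opposite end of the diene lies the other new bond. For that bond, C2-O1 at the transition state of the hydrogen member, 2.60 Å, is longer than that bond at the transition state of the cyano member, 2.49 Å.

Distances are one measure, and bond orders are another. The bond orders are of Wiberg's kind, in the IAO basis, at B3LYP-D3(BJ)/def2-SVP. Counting both new bonds, the mean share of their change in bond order that the two forming bonds have made at the transition state of the cyano member, 35%, is larger than that at the transition state of the hydrogen member, 29%. Within each member, at the transition state of the hydrogen member, C2-O1 is less advanced than C6-N9, and at the transition state of the cyano member, C2-O1 is less advanced than C6-N9. As for how evenly the two bonds change, the synchronicity at the transition state of the hydrogen member, 0.49, is smaller than that at the transition state of the cyano member, 0.55. On the position along the path, the transition state is early in both members.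

Now look at where the step ends, with the new ring closed. There, the reaction energy in electronic energy between the separate, relaxed molecules of the two sides at ωB97M-V/def2-TZVP//B3LYP-D3(BJ)/def2-SVP in the gas phase for the hydrogen member, -35.2 kcal/mol, is lower than that for the cyano member, -30.6 kcal/mol.

One question remains for you. Does the barrier go along with the C2-O1 distance at the transition state?

In this pair the lower barrier in electronic energy above the separated molecules at ωB97M-V/def2-TZVP//B3LYP-D3(BJ)/def2-SVP in the gas phase goes with the longer C2-O1 distance at the transition state.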